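Start with the groups on the reacting atoms in this reaction: `CCC[C@@H:8]([CH:1]=[CH2:2])[O:6][C:5](OC)=[CH2:4]>>CCC/[CH:8]=[CH:1]\[CH2:2][CH2:4][C:5](OC)=[O:6]`. On the left, C8 carries a propyl group and is bonded to O6 and to C1, the inner carbon of the vinyl group that ends in C2. C5 carries a methoxy group and is bonded to O6 and to the methylene end C4.

What must change? You can read it off the drawing: C4-C2 forms and O6-C8 breaks. C5-O6 and C8-C1 each rise to a double bond, and C4-C5 and C1-C2 each drop to a single bond. The step drawn here, read from left to right, is a Claisen-type [3,3]-sigmatropic rearrangement of an allyl vinyl or allyl aryl ether, sulfide or amine. In the calculated transition state, the reacting atoms form a ring of six atoms, and its shape is a boat.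

How high should the climb be? The forecaster reasoned that the methoxy group on C5 should make C4 a better nucleophilic end and lower the barrier. It thought a boat should pay a penalty over a chair, and that tucking the propyl chain inside should cost more. And the energy of the whole step? The forecaster argued that the step would trade the C4-C5 double bond and a weak allylic carbon-oxygen bond for a strong ester carbonyl and an ordinary carbon-carbon single bond. It expected that exchange to be favourable, with the cis alkene costing a little.

Now you need a convention: unless something else is named, an energy here is an electronic energy at ωB97M-V/def2-TZVP on geometries from B3LYP-D3(BJ)/def2-SVP in the gas phase, and a barrier is counted from the reactant at its lowest located minimum. So how high is it? The calculation gives a 27.9 kcal/mol barrier in electronic energy above the reactant at its lowest located minimum at ωB97M-V/def2-TZVP//B3LYP-D3(BJ)/def2-SVP in the gas phase. The blind forecast of 30.0 kcal/mol for the barrier in electronic energy above the reactant at its lowest located minimum at ωB97M-V/def2-TZVP//B3LYP-D3(BJ)/def2-SVP in the gas phase came out 2.1 kcal/mol too high.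

Is that the one number for this saddle point? Take a second zero, and the same saddle point shows a 20.4 kcal/mol barrier in electronic energy above the minimum at the reactant end of the path at ωB97M-V/def2-TZVP//B3LYP-D3(BJ)/def2-SVP in the gas phase.

What does the level do? Keeping the structures of the saddle point and of the minima on both sides as B3LYP-D3(BJ)/def2-SVP gave them, the barrier in electronic energy above the reactant at its lowest located minimum in the gas phase is 22.2 kcal/mol at B3LYP-D3(BJ)/def2-SVP, 28.6 kcal/mol at M06-2X/6-31G(d), 23.8 kcal/mol at PBE0-D3(BJ)/def2-TZVP, 27.3 kcal/mol at ωB97X-D/def2-TZVP and 27.9 kcal/mol at ωB97M-V/def2-TZVP. Now set each against the level of the geometries. In electronic energy in the gas phase, the change from B3LYP-D3(BJ)/def2-SVP to PBE0-D3(BJ)/def2-TZVP//B3LYP-D3(BJ)/def2-SVP raises the barrier, counted from the reactant at its lowest located minimum, by 1.6 kcal/mol. Next, in electronic energy in the gas phase, the change from B3LYP-D3(BJ)/def2-SVP to ωB97X-D/def2-TZVP//B3LYP-D3(BJ)/def2-SVP raises the barrier, counted from the reactant at its lowest located minimum, by 5.1 kcal/mol. Finally, in electronic energy in the gas phase, the change from B3LYP-D3(BJ)/def2-SVP to M06-2X/6-31G(d)//B3LYP-D3(BJ)/def2-SVP raises the barrier, counted from the reactant at its lowest located minimum, by 6.4 kcal/mol.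

Does the medium move it? Going from the gas phase to a conductor-like polarizable continuum model of acetonitrile at B3LYP-D3(BJ)/def2-SVP, in electronic energy, moves the barrier, counted from the reactant at its lowest located minimum, by 0.9 kcal/mol, which counts as about the same, and going from the gas phase to the SMD (solvation model based on density) continuum model of acetonitrile at B3LYP-D3(BJ)/def2-SVP, in electronic energy, moves the barrier, counted from the reactant at its lowest located minimum, by 0.9 kcal/mol, which counts as about the same. Likewise, going from the gas phase to a conductor-like polarizable continuum model of toluene at B3LYP-D3(BJ)/def2-SVP, in electronic energy, moves the barrier, counted from the reactant at its lowest located minimum, by 0.5 kcal/mol, which counts as about the same, and going from the gas phase to the SMD (solvation model based on density) continuum model of toluene at B3LYP-D3(BJ)/def2-SVP, in electronic energy, moves the barrier, counted from the reactant at its lowest located minimum, by 0.7 kcal/mol, which counts as about the same.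

Where does the step lead? The path ends with a -40.3 kcal/mol reaction energy in electronic energy between the minima at the two ends of the path at ωB97M-V/def2-TZVP//B3LYP-D3(BJ)/def2-SVP in the gas phase. A second level gives a -40.0 kcal/mol reaction energy in electronic energy between the minima at the two ends of the path at B3LYP-D3(BJ)/def2-SVP in the gas phase. The step also carries a -33.9 kcal/mol reaction energy in electronic energy between the separate, relaxed molecules of the two sides at ωB97M-V/def2-TZVP//B3LYP-D3(BJ)/def2-SVP in the gas phase. For the energy of the whole step, the blind forecast of -27.0 kcal/mol for the reaction energy in electronic energy between the separate, relaxed molecules of the two sides at ωB97M-V/def2-TZVP//B3LYP-D3(BJ)/def2-SVP in the gas phase came out 6.9 kcal/mol too high.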